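In `F[C:4]([CH:8]=[CH2:5])=[CH2:3].C/[N:6]=[CH:9]/C1OCCO1>>C[N:6]1[CH2:3][C:4](F)=[CH:8][CH2:5][C@H:9]1C1OCCO1`, two bonds have to form: C5-C9 and C3-N6. No bond is lost outright. C5-C8, C4-C3 and C9-N6 each drop to a single bond, and C8-C4 rises to a double bond. The fluorine stays on C4, the methyl group on N6 and the dioxolane ring on C9. The new ring of the drawn product runs through N6, C3, C4, C8, C5 and C9, six atoms in all.

As drawn, from left to right, this step is a hetero-Diels-Alder reaction of a diene with a heterodienophile.

Where do the numbers for this step start? The saddle point and the minima on both sides were optimised at B3LYP-D3(BJ)/def2-SVP. At that saddle point the reacting atoms form a ring of six atoms, and the transition state is exo. Every other level here is a single point on those geometries. Two questions stay open: how high is the barrier at each level, and what does the reaction energy come to?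

What follows is electronic energy at B3LYP-D3(BJ)/def2-SVP in the gas phase, with each barrier counted from the separated molecules, wherever nothing else is named. The climb to the saddle point comes out as a 14.8 kcal/mol barrier in electronic energy above the separated molecules at B3LYP-D3(BJ)/def2-SVP in the gas phase. The whole step carries a reaction energy that comes to -36.4 kcal/mol in electronic energy between the separate, relaxed molecules of the two sides at B3LYP-D3(BJ)/def2-SVP in the gas phase.

What do the single points give with the functional kept and the basis set exchanged? They show a 21.0 kcal/mol barrier in electronic energy above the separated molecules at B3LYP-D3(BJ)/def2-TZVP//B3LYP-D3(BJ)/def2-SVP in the gas phase. With B3LYP-D3(BJ)/def2-SVP as the reference, B3LYP-D3(BJ)/def2-TZVP//B3LYP-D3(BJ)/def2-SVP gives a barrier, counted from the separated molecules, that is 6.2 kcal/mol higher, in electronic energy in the gas phase. For the whole step, these single points give a reaction energy that comes to -26.5 kcal/mol in electronic energy between the separate, relaxed molecules of the two sides at B3LYP-D3(BJ)/def2-TZVP//B3LYP-D3(BJ)/def2-SVP in the gas phase.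

And with the basis set of the geometry's level kept and the functional exchanged? These single points show an 18.8 kcal/mol barrier in electronic energy above the separated molecules at ωB97X-D/def2-SVP//B3LYP-D3(BJ)/def2-SVP in the gas phase. With B3LYP-D3(BJ)/def2-SVP as the reference, ωB97X-D/def2-SVP//B3LYP-D3(BJ)/def2-SVP gives a barrier, counted from the separated molecules, that is 4.0 kcal/mol higher, in electronic energy in the gas phase. The step as a whole now carries a reaction energy that comes to -43.8 kcal/mol in electronic energy between the separate, relaxed molecules of the two sides at ωB97X-D/def2-SVP//B3LYP-D3(BJ)/def2-SVP in the gas phase.

One level remains: what does that second functional give in yet another basis set? Its single points return a 22.2 kcal/mol barrier in electronic energy above the separated molecules at ωB97X-D/6-311+G(d,p)//B3LYP-D3(BJ)/def2-SVP in the gas phase. For the whole step they return a reaction energy that comes to -36.3 kcal/mol in electronic energy between the separate, relaxed molecules of the two sides at ωB97X-D/6-311+G(d,p)//B3LYP-D3(BJ)/def2-SVP in the gas phase. Set against the starting level, the barrier stands as follows: with B3LYP-D3(BJ)/def2-SVP as the reference, ωB97X-D/6-311+G(d,p)//B3LYP-D3(BJ)/def2-SVP gives a barrier, counted from the separated molecules, that is 7.4 kcal/mol higher, in electronic energy in the gas phase.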